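`C/[CH:8]=[CH:3]/[CH2:9][S:7][C:2]#[N:1]`

A methyl group on C8 and a thiocyanate group on the methylene carbon C9 are the substituents at the two ends of the allyl unit C8, C3, C9 in `C/[CH:8]=[CH:3]/[CH2:9][S:7][C:2]#[N:1]>>C[C@@H:8]([CH:3]=[CH2:9])[N:1]=[C:2]=[S:7]`. As drawn, from left to right, this step is a [3,3]-sigmatropic rearrangement of an allylic cyanate or thiocyanate to an isocyanate or isothiocyanate. The reactant is an open chain of four carbons with the sulfur-bound cyano group at one end. C8 and C3 each bear one hydrogen and share a double bond, drawn with the methyl group and C9 trans across it. C9 bears two hydrogens and is joined to C3 by a single bond and to S7 on its other side. S7 links C9 to the cyano carbon C2, and C2 is joined by a triple bond to the terminal nitrogen N1. Neither molecule as drawn holds a ring. Between reactant and product, the new bond N1-C8 forms and S7-C9 breaks. C3-C8 drops to a single bond, and C9-C3 rises to a double bond. In the cyano group, N1-C2 drops to a double bond, and C2-S7 rises to a double bond. No bond to hydrogen changes, and the bond to the methyl group stays in place. At the saddle point, the reacting atoms N1, C2, S7, C9, C3 and C8 form a ring of six atoms. In the product, C8 is a stereocentre, drawn as one enantiomer, and bears the methyl group, one hydrogen, the new vinyl group and the nitrogen of the isothiocyanate group. S7 is now the terminal atom of that group, and C9 is the methylene end of the vinyl group. Barriers from the reactant at its lowest located minimum, in electronic energy, in the gas phase, on geometries optimised at B3LYP-D3(BJ)/def2-SVP. 24.6 kcal/mol at M06-2X/def2-TZVP, 25.2 kcal/mol at ωB97M-V/def2-TZVP: this step's barrier moves by +0.6 kcal/mol between the two. Among the 165 steps of its class computed alike the median move is -2.2 kcal/mol; between -2.8 kcal/mol and -1.1 kcal/mol lie eight of ten: this step lies over the upper end of that span. In eight of ten or more of these steps the class's median, added to the barrier at M06-2X/def2-TZVP, gave the barrier at ωB97M-V/def2-TZVP to within 1.1 kcal/mol: on a next step of the class computed alike allow for that much. For this step the sum did not come within the allowance: 22.4 kcal/mol, 2.8 kcal/mol from its barrier at ωB97M-V/def2-TZVP.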